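For the step `[H]/N=[CH:3]/[CH:8]=O.C[CH:4]=[CH2:6]>>[H]/N=[CH:3]/[CH2:6][C@@H:4](C)[CH:8]=O`, what is the barrier in each of two calculations on one set of geometries, where does this step stand in its class, and what allowance belongs on a next step of that class?

The left-hand molecule has two carbons, C3 and C8, joined by a single bond. C3 is the imine carbon: it carries one hydrogen and a double bond to a nitrogen that bears a hydrogen of its own. C8 is the aldehyde carbon: it carries one hydrogen and a double bond to oxygen. The partner is propene: C4 carries one hydrogen and a methyl group, C6 is the methylene end with two hydrogens, and C4-C6 is the double bond. Those four carbons are the reacting atoms of this step. The steps of its class are taken from two public data sets and computed anew: those in which the same pattern of bonds between the same elements forms, breaks and changes in order.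

Two bonds form and one breaks. C4-C8 forms, joining the methyl-bearing alkene carbon to the aldehyde carbon. C6-C3 forms, joining the methylene end to the imine carbon. C8-C3 breaks, parting the two carbons of the left-hand molecule. C4-C6 drops to a single bond. At the saddle point the reacting atoms C3, C8, C4 and C6 form a ring of four atoms. The carbon-nitrogen double bond and the carbon-oxygen double bond stand as drawn on both sides of the arrow, and every hydrogen stays on its atom.

The product is an open chain in which C6 and C4 stand between the imine carbon C3 and the aldehyde carbon C8. C3 now bears C6 in place of C8, and C8 now bears C4 in place of C3. C4 is a new stereocentre, drawn with one configuration, and bears hydrogen, the methyl group, C6 and C8.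

The geometries come from B3LYP-D3(BJ)/def2-SVP; the barriers, electronic energies in the gas phase, count from the separated molecules. This step's barrier is 58.5 kcal/mol at M06-2X/def2-TZVP and 60.0 kcal/mol at ωB97M-V/def2-TZVP: it moves by +1.5 kcal/mol. Among the 189 steps of its class computed alike the median move is +0.1 kcal/mol; between -1.0 kcal/mol and +1.5 kcal/mol lie eight of ten: this step lies at the upper edge of that span. A small median move, +0.1 kcal/mol: what counts on a next step of this class computed alike is the allowance, 1.4 kcal/mol around the barrier at M06-2X/def2-TZVP with the median added: it held in eight of ten or more of these steps. For this step the sum is 58.6 kcal/mol and the barrier at ωB97M-V/def2-TZVP 60.0 kcal/mol: 1.4 kcal/mol apart, within the allowance; with nothing added the two barriers lie 1.5 kcal/mol apart; this step is one of the 189 steps counted.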